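`[Pd:1](<-[P:5](C1CCCCC1)(C1CCCCC1)c1c(cccc1)-c1c(cccc1OC)OC)([Br:3])[C@@H:8]([CH2:7]c1c(NC([NH:6]c2cnccc2)=O)c(C)ccc1)C(=[O:2])OC>>[PdH:1]<-1(<-[CH:8](=[CH:7]1c1c(NC(=O)[NH:6]c2cccnc2)c(ccc1)C)C(OC)=[O:2])(<-[P:5](c1ccccc1-c1c(OC)cccc1OC)(C1CCCCC1)C1CCCCC1)[Br:3]` Start at the far end, at the pyridine ring, where one ring carbon carries the urea nitrogen with H6. Cross the urea carbonyl, and the second nitrogen sits on a benzene ring, with a methyl group on one neighbouring ring carbon and C7 on the other. C7 carries H7 and leads on to C8, which holds a methyl ester, with O2 as its carbonyl oxygen, and C8 sits on Pd1, the end of the walk. In the starting complex Pd1 carries a dimethoxybiphenylyl dicyclohexylphosphine and bromide. The step is the loss of a beta hydrogen from a palladium alkyl to the metal. An arrow shows a ligand atom that lends electrons to the metal, and neighbouring carbons with arrows are held side-on as one unit. Behind both energies and geometries stands OrbMol v2, a neural network potential. Which bonds change? By the drawing, Pd1-H7 forms, and C7-H7 breaks; C7 joins Pd1 as part of the bound alkene.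

Now the things the drawing leaves open. What holds H7 near the metal before it moves? At the start H7 and C7 are held by Pd1 in an agostic contact that is not drawn. Where do the groups sit around Pd1? On Pd1, C8 lies opposite P5 at the start and the former H7 opposite Br3 at the end, and no rearranged form was examined. Which way round does the alkene come out? The bound alkene ends with its two groups on opposite sides of the double bond.

Now walk the three points, reacting atoms first. C7-H7 passes from 1.20 Å in the starting form to 1.66 Å at the top of the barrier, while Pd1-C7 passes from 2.28 Å in the starting form to 2.25 Å at the top of the barrier. At the top of the barrier Pd1-H7 is 1.54 Å, in the final form 1.52 Å, and Pd1-C8 goes from 2.05 Å in the starting form to 2.17 Å at the top of the barrier and to 2.33 Å in the final form. At the top of the barrier C8-C7 measures 1.40 Å; it is 1.48 Å in the starting form and 1.36 Å in the final form. Then the spectators on the metal. Pd1-P5 is 2.38 Å in the starting form, 2.32 Å at the top of the barrier and 2.27 Å in the final form, and Pd1-Br3 runs from 2.44 Å in the starting form to 2.50 Å at the top of the barrier and to 2.54 Å in the final form. The angle C8-Pd1-Br3 passes from 93° through 93° at the top of the barrier to 83°. Does the urea keep hold of the ester oxygen? At the top of the barrier the distance H6···O2 reads 2.6 Å; it is 2.1 Å in the starting form and 3.8 Å in the final form.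

Last, the energies, with a caution to keep in mind. OrbMol v2 approximates ωB97M-V/def2-TZVPD; a small network trained at this level on like steps corrected its electronic energies. Electronic energies hold no zero-point energy, while a hydrogen moves in this step. The scale is gas-phase electronic energy, from the starting minimum, if nothing else is said. The path crosses a saddle point 4.8 kcal/mol above the start in electronic energy and comes to a free energy barrier of 3.7 kcal/mol at 298 K and one atmosphere (Grimme's treatment of low modes). The barrier is that of one starting conformer. The end minus the start is 0.1 kcal/mol in electronic energy, too little to call one the lower. Thermal terms come from the potential without the correction. The free energy of the step at 298 K comes to -0.6 kcal/mol.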